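`[H]/[N:8]=[NH+:3]\[CH-:5]N.[CH4:4]`

The bonds of this step change in a ring of five atoms at the saddle point, C5, N3, N8, H4 and C4, in the reaction `[H]/[N:8]=[NH+:3]\[CH-:5]N.[CH4:4]>>N[CH:5]([NH:3][NH2:8])[CH3:4]`. The class of this step gathers steps that start from two molecules, drawn from a public data set and recomputed at one level, in each of which, as here, a carbon-carbon bond forms, a hydrogen-nitrogen bond forms, a carbon-hydrogen bond breaks and a nitrogen-nitrogen double bond becomes a single bond. Membership goes by the changing bonds and by which of them share an atom, not by what else the molecules bear; the largest member has 9 non-hydrogen atoms. One reactant is `[H]/[N:8]=[NH+:3]\[CH-:5]N`, an open chain of four non-hydrogen atoms. N8 stands at one end of the chain, carries one hydrogen and is double-bonded to N3. N3 carries one hydrogen and a formal positive charge, and it is singly bonded to C5. C5 carries one hydrogen, a formal negative charge and the amino group that ends the chain. The other reactant is methane, `[CH4:4]`, whose carbon C4 bears four hydrogens, one of them H4. The C4-H4 bond breaks. H4 ends on N8 in the new N8-H4 bond, and C4 binds to C5 in the new C5-C4 bond. N3-N8 drops to a single bond. The product carries no formal charges: C5 bears a methyl group, the amino group, N3 and one hydrogen, N3 bears one hydrogen, and N8 bears two. The two barriers told here count from the separated molecules; in this class two molecules meet at the saddle point; all at B3LYP-D3(BJ)/def2-SVP in the gas phase, the geometries and harmonic frequencies too. The energy that vibrations keep at absolute zero, the zero-point energy, differs between starting point and saddle point: that difference is added to the electronic barrier. A correction of -1.0 kcal/mol leads from this step's barrier of 31.4 kcal/mol in electronic energy to 30.4 kcal/mol with zero-point energy. 36 steps counted for the class: a median correction of -1.1 kcal/mol, four in five between -2.0 kcal/mol and -0.4 kcal/mol; this step's correction lies inside that range. Taking 1.1 kcal/mol off the electronic barrier of each of these steps gave the one with zero-point energy to within 0.9 kcal/mol in at least four cases in five: the margin to keep. Here: 31.4 kcal/mol less 1.1 kcal/mol leaves 30.3 kcal/mol, against 30.4 kcal/mol computed: 0.1 kcal/mol apart, inside the margin.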